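Notes to self, starting at the reactant end with every bond still as drawn. The two molecules are `C[CH:2]([CH:3]=[O:4])[NH:5]O` and methanol, `C[OH:1]`. In the aldehyde partner, C2 carries a methyl group, the formyl carbon C3 and the hydroxylamine nitrogen N5. C3 is double-bonded to O4. In methanol, O1 holds H1. The product is `C[O:1][CH:2](C)[CH:3]([OH:4])[NH:5]O`.

Comparing the two sides atom by atom: N5 sits on C2 at the start and on C3 at the end, so this is a shift of nitrogen from one carbon to its neighbour. C3-N5 forms and C2-N5 breaks. The site left open on C2 is taken by the methanol oxygen: C2-O1 forms. Methanol gives up its hydrogen, so O1-H1 breaks, and O4-H1 forms. C3-O4 drops to a single bond. The reacting atoms form a ring of six atoms at the transition state.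

Questions to carry along the path. Do these bonds change one after the other, and in which sequence? Where on the path does the transition state lie? How high is the barrier?

Two conventions, then the walk. On wording: by bond order is meant the Wiberg bond order in the IAO basis. On energies: unless something else is named, an energy here is an electronic energy at B3LYP-D3(BJ)/def2-SVP in the gas phase, and a barrier is counted from the complex of the two partners.

The thing to check at the middle of the stretch is the nitrogen, which has contacts to both C3 and C2, and how distant the methanol oxygen still is from C2. Here is that point: 50% into the stretch of the path in which the bonds change, the electronic energy at B3LYP-D3(BJ)/def2-SVP in the gas phase stands at 55.3 kcal/mol above the complex of the two partners; C3-N5 is 1.55 Å long (bond order 0.73), O4-H1 is 1.65 Å long (0.15), C2-O1 is 2.37 Å long (0.10), O1-H1 is 1.00 Å long (0.72), C2-N5 is 1.82 Å long (0.60).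

That calls for the sequence of the two bonds to nitrogen, and the calculation finds that along the path C2-N5 lags behind C3-N5. For the carbon that nitrogen leaves, along the path C2-N5 changes before C2-O1. For the hydrogen, along the path O4-H1 and O1-H1 change together.

Where is the top? In the calculation the transition state lies at 62% of the stretch of the path in which the bonds change. By the other yardstick, judged by how far the bond changes have come, the transition state is central. The computed path has a 59.3 kcal/mol barrier in electronic energy above the complex of the two partners at B3LYP-D3(BJ)/def2-SVP in the gas phase. A single-point check on the same geometries yields a 61.7 kcal/mol barrier in electronic energy above the complex of the two partners at ωB97M-V/def2-TZVP//B3LYP-D3(BJ)/def2-SVP in the gas phase.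

Next thing to look at, past the top: H1 between its two oxygens, and the distance from O1 to C2. At that point of the descent, 75% into the stretch of the path in which the bonds change, the electronic energy at B3LYP-D3(BJ)/def2-SVP in the gas phase stands at 50.1 kcal/mol above the complex of the two partners; C3-N5 is 1.49 Å long (bond order 0.91), O4-H1 is 1.22 Å long (0.49), C2-O1 is 1.93 Å long (0.57), O1-H1 is 1.27 Å long (0.39), C2-N5 is 2.17 Å long (0.14).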